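Look first at what is drawn, and take the 2-furyl case: `C/[CH:3]=[CH:4]/[CH:7]=[CH2:8].c1coc(C[CH:2]=[O:5])c1>>C[C@@H:3]1[CH:4]=[CH:7][CH2:8][C@@H:2](Cc2ccco2)[O:5]1`. The diene `[CH2:8]=[CH:7]/[CH:4]=[CH:3]/C` carries a methyl group on C3 and ends in a methylene at C8. The aldehyde `[O:5]=[CH:2]Cc1ccco1` brings C2 and O5, and C2 holds a hydrogen and a methylene carbon. Which bonds must change? C8-C2 and C3-O5 form, C2-O5 drops to a single bond, C8-C7 and C4-C3 drop to single bonds, and C7-C4 rises to a double bond. That closes a ring of six atoms: C2, C8, C7, C4, C3 and O5.

What is varied? The aldehyde of the other member is `CN(C)C(=O)C[CH:2]=[O:5]`, with a dimethylcarbamoyl group in the place of the 2-furyl ring. The diene is the same in both. The changed group sits on the methylene next to C2, one atom away from the reacting carbonyl.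

What would you expect from the structures alone? The forecaster reasoned that a carbonyl partner should accept electrons from this diene best when it is as electron-poor as possible. The forecaster argued that the dimethylcarbamoyl group should pull electron density from C2 and O5 across the methylene. The 2-furyl ring was thought to act through the methylene as a slightly donating group, which is probably mistaken, as across a saturated carbon it is a weak inductive acceptor. The forecaster concluded that the dimethylcarbamoyl member would have the lower barrier. It also guessed how wide the gap would be.

The level is ωB97M-V/def2-TZVP//B3LYP-D3(BJ)/def2-SVP in the gas phase, the energies are given in electronic energy and a barrier is counted from the separated molecules, unless something else is named. On the order of the two members, the blind forecast that the dimethylcarbamoyl member would have the lower barrier holds: the barrier in electronic energy above the separated molecules at ωB97M-V/def2-TZVP//B3LYP-D3(BJ)/def2-SVP in the gas phase for the dimethylcarbamoyl member, 20.2 kcal/mol, is lower than that for the 2-furyl member, 22.3 kcal/mol. The blind forecast of 1.5 kcal/mol for the gap by which the dimethylcarbamoyl member would lie below the other, both barriers taken in electronic energy above the separated molecules at ωB97M-V/def2-TZVP//B3LYP-D3(BJ)/def2-SVP in the gas phase, came out 0.6 kcal/mol too small, which counts as a hit. Seen from the 2-furyl side, the barrier in electronic energy above the separated molecules at ωB97M-V/def2-TZVP//B3LYP-D3(BJ)/def2-SVP in the gas phase of the 2-furyl member lies 2.1 kcal/mol above that of the dimethylcarbamoyl member.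

Now you look inside each transition state. Each one is exo, and its reacting atoms form a ring of six atoms. By bond order is meant the Wiberg bond order in the IAO basis, by charge the IAO charge, at B3LYP-D3(BJ)/def2-SVP. C2 stands next to the changed methylene. The bond to ask about is C8-C2, and with it the charges on the reacting atoms. The two members are about the same in the C8-C2 distance, the charge on C8, the charge on C3, the charge on C2 and the charge on O5, all at the transition state.

Now C3-O5, at the other end of the forming ring. The optimised structures have C3-O5 at 2.07 Å at the transition state of the 2-furyl member and C3-O5 at 2.10 Å at the transition state of the dimethylcarbamoyl member. How evenly do the two bonds run? At the transition state of the dimethylcarbamoyl member, C8-C2 is further along than C3-O5. Where on the path does the saddle point lie? The transition state is central in both members.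

Where does the step end? The reaction energy in electronic energy between the separate, relaxed molecules of the two sides at ωB97M-V/def2-TZVP//B3LYP-D3(BJ)/def2-SVP in the gas phase for the dimethylcarbamoyl member, -28.8 kcal/mol, and that for the 2-furyl member, -29.6 kcal/mol, are about the same. One last look at the barriers: the barrier in electronic energy above the separated molecules at B3LYP-D3(BJ)/def2-SVP in the gas phase for the dimethylcarbamoyl member, 14.1 kcal/mol, is lower than that for the 2-furyl member, 17.8 kcal/mol.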